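Notes to self on the break-up of the furyl lactone `O=[C:1]1[O:2][CH2:4][C@@H:8]1c1ccoc1`. Start with what the drawing shows. The ring has four members: the carbonyl carbon C1, the ring oxygen O2, the methylene carbon C4 and the stereocentre C8. C1 carries the exocyclic carbonyl oxygen. C8 carries a hydrogen and the furyl ring, attached through one of the furan carbons that is not next to the furan oxygen. C4 has only its two hydrogens. The products are the furyl ketene `O=[C:1]=[CH:8]c1ccoc1` and formaldehyde `[CH2:4]=[O:2]`. To get there, C8-C4 breaks and O2-C1 breaks. As drawn, C8-C1 rises to a double bond and C4-O2 rises to a double bond. The whole thing in one line: `O=[C:1]1[O:2][CH2:4][C@@H:8]1c1ccoc1>>O=[C:1]=[CH:8]c1ccoc1.[O:2]=[CH2:4]`.

What would somebody say who sees only these structures? The forecaster reasoned that stretching the carbon-carbon bond would leave an enolate-like unit on the C8 and C1 side, with negative charge that could spread onto the carbonyl oxygen and into the furyl ring. It reasoned that the C4 end would become oxocarbenium-like, with its positive charge expected to be shared by O2. Opening at the acyl carbon-oxygen bond should, in the forecaster's view, leave an alkoxide end that would lack comparable stabilisation. The forecaster concluded that C8-C4 would change before O2-C1 and that the path would run in two stages through a single transition state. The forecaster judged the fragmentation to be strongly uphill, so the transition state was expected to be late. For the barrier, the forecaster thought that the relief from opening the small ring would only partly offset the cost of making a ketene and giving up a carbon-carbon bond.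

Now the path itself. Conventions, once: energies are given in electronic energy at B3LYP-D3(BJ)/def2-SVP in the gas phase, unless something else is named, and a barrier is counted from the minimum at the reactant end of the path; charges are IAO charges and bond orders are Wiberg bond orders in the IAO basis.

The thing to watch in the molecule is the pair of ring bonds that have to go. For a point on the way up, at 27% of the stretch of the path in which the bonds change the electronic energy at B3LYP-D3(BJ)/def2-SVP in the gas phase is 32.2 kcal/mol above the minimum at the reactant end of the path, with C8-C4 at 1.83 Å (bond order 0.82), O2-C1 at 1.44 Å (0.89).

Next question: where is the top? According to the calculation, the transition state comes at 66% of the stretch of the path in which the bonds change. There, C8-C4 and O2-C1 are about equally far along at the transition state. On the position of the saddle point: the blind forecast that the transition state would be late holds: judged by how far the bond changes have come, the transition state is late.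

Past the top, look at the same two bonds again, now with the fragments separating: at 76% of the stretch of the path in which the bonds change the electronic energy at B3LYP-D3(BJ)/def2-SVP in the gas phase is 55.0 kcal/mol above the minimum at the reactant end of the path, with C8-C4 at 2.36 Å (bond order 0.19), O2-C1 at 1.98 Å (0.23).

How do the two breaking bonds compare over the whole stretch? In the computed path, C8-C4 reaches half of its change at 55% of the stretch of the path in which the bonds change, and O2-C1 reaches half of its change at 58% of that stretch. Turning to the sequence, the blind forecast that C8-C4 would change before O2-C1 along the path stays open: the calculation does not settle it. The forecast that the path would run in two stages does not hold: along the path the bonds change in one stage.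

Last, the height of the climb. The path's own saddle point corresponds to a barrier of 57.3 kcal/mol in electronic energy above the minimum at the reactant end of the path at B3LYP-D3(BJ)/def2-SVP in the gas phase. A single-point refinement on the same geometries yields a barrier of 62.6 kcal/mol in electronic energy above the minimum at the reactant end of the path at ωB97M-V/def2-TZVP//B3LYP-D3(BJ)/def2-SVP in the gas phase. As for the number itself, the blind forecast of 50.0 kcal/mol for the barrier in electronic energy above the minimum at the reactant end of the path at B3LYP-D3(BJ)/def2-SVP in the gas phase was 7.3 kcal/mol too low.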